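`CC(C)(C)[C@H:5]1[C:9](=O)[CH:3]=[C:6]1Cl`

We begin with what sits on the ring atoms of the reactant. C5 carries a tert-butyl group and one hydrogen, and as drawn it is a stereocentre. C9, bonded to C5, is the carbonyl carbon, with its oxygen doubly bonded. C6, the other ring neighbour of C5, carries the chlorine, and C3 carries one hydrogen. We write the step on the board so that all of us have the same atoms in front of us: `CC(C)(C)[C@H:5]1[C:9](=O)[CH:3]=[C:6]1Cl>>CC(C)(C)/[CH:5]=[C:6](\Cl)[CH:3]=[C:9]=O`.

On the left we have a four-membered ring made of C5, C9, C3 and C6, with a double bond between C3 and C6. On the right the ring is gone and we have an open chain in which C3 lies between C6 and C9. Reading across the arrow, C9-C5 breaks. C3-C6 drops to a single bond. C6-C5 rises to a double bond, and C9-C3 rises to a double bond. That leaves C9 with two double bonds, one to C3 and one to its oxygen. The tert-butyl group stays on C5 and the chlorine stays on C6, so these two groups end up on the two carbons of one double bond.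

The step drawn here, read from left to right, is an electrocyclic ring opening of a cyclobutenone to a vinylketene.

To follow it along the path we need our conventions on the board. The level is B3LYP-D3(BJ)/def2-SVP in the gas phase, the energies are given in electronic energy and a barrier is counted from the minimum at the reactant end of the path, unless something else is named. Charges are IAO charges and bond orders are Wiberg bond orders in the IAO basis. Along the path the bonds change in one stage.

We keep our eye on the ring bond C9-C5, the one that breaks: the point at 24% of the stretch of the path in which the bonds change has an electronic energy at B3LYP-D3(BJ)/def2-SVP in the gas phase of 15.4 kcal/mol above the minimum at the reactant end of the path, with 1.80 Å for C9-C5 (bond order 0.76).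

Where does the transition state lie? The transition state is reached at 56% of the stretch of the path in which the bonds change.

How high does the path stand there? The climb in the calculation comes out as a barrier of 24.3 kcal/mol in electronic energy above the minimum at the reactant end of the path at B3LYP-D3(BJ)/def2-SVP in the gas phase. Beside it we write a barrier of 27.9 kcal/mol in electronic energy above the minimum at the reactant end of the path at ωB97M-V/def2-TZVP//B3LYP-D3(BJ)/def2-SVP in the gas phase.

How far has the breaking bond come by the transition state? Early or late is judged here by the bond order: the breaking bond has come 58% of its way at the transition state (early under 40%, late over 60%), which makes it central; the place on the way, in per cent of the stretch, is a second measure.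

And where along the stretch does C9-C5 reach the middle of its change? C9-C5 reaches half of its change at 51% of the stretch of the path in which the bonds change.

We read C9-C5 once more: the point at 96% of the stretch of the path in which the bonds change has an electronic energy at B3LYP-D3(BJ)/def2-SVP in the gas phase of 15.1 kcal/mol above the minimum at the reactant end of the path, with 2.51 Å for C9-C5 (bond order 0.10). At 96% of that stretch the path is not yet at its end: the energy there lies 13.0 kcal/mol above the minimum at the product end of the path. The calculation gives a reaction energy of 2.1 kcal/mol in electronic energy between the minima at the two ends of the path at B3LYP-D3(BJ)/def2-SVP in the gas phase.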